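`O=[N+]([O-])c1ccc(-c2cc[c:1](-[c:7]3[n:9][o:2][c:8](=O)[o:3]3)cn2)cc1`

A pyridine ring carbon, C1, carries a heterocycle through C7 in the reaction `O=[N+]([O-])c1ccc(-c2cc[c:1](-[c:7]3[n:9][o:2][c:8](=O)[o:3]3)cn2)cc1>>O=[C:8]=[O:2].O=[N+]([O-])c1ccc(-c2cc[c:1]([N:9]=[C:7]=[O:3])cn2)cc1`. As drawn, from left to right, this step is a loss of carbon dioxide from a dioxazolone to an isocyanate (the Lossen type).

What does the left side hold? It is one molecule. Its heterocycle is a five-membered ring of two carbons, one nitrogen and two oxygens. In that ring C7 is bonded to N9 by a double bond and to O3 by a single bond; N9 is bonded to O2, and O2 and O3 are both bonded to C8. C8 also bears a carbonyl oxygen outside the ring.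

What surrounds C1? Its two ring neighbours are carbons bearing hydrogen, and one of them is bonded to the ring nitrogen. Para to C1 on the pyridine stands the carbon that bears a phenyl ring, and that phenyl ring has a nitro group para to the link.

What stands on the right side? There are two molecules. One is carbon dioxide, with C8 between O2 and the carbonyl oxygen. The other is the isocyanate, in which C1 bears N9, N9 is doubly bonded to C7, and C7 is doubly bonded to O3.

Which bonds are new and which are gone? C1-N9 forms, a new bond between the ring carbon and the nitrogen. C1-C7 breaks. In the heterocycle, N9-O2 breaks and C8-O3 breaks. C7-O3 rises to a double bond, and O2-C8 rises to a double bond.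

All energies are electronic energies in the gas phase; one set of geometries, optimised at B3LYP-D3(BJ)/def2-SVP, serves both levels; each reaction energy is taken between the separate, relaxed molecules of the two sides. This step's reaction energy is -42.4 kcal/mol at B3LYP-D3(BJ)/def2-SVP and -46.1 kcal/mol at B3LYP-D3(BJ)/def2-TZVP: a shift of -3.7 kcal/mol. For this class (256 counted steps), the median shift is -3.9 kcal/mol and eight of ten fall between -4.5 kcal/mol and -3.5 kcal/mol; this step, one of those counted, lies inside that span. For a further step in this class, the estimate of the reaction energy at B3LYP-D3(BJ)/def2-TZVP is the value at B3LYP-D3(BJ)/def2-SVP less 3.9 kcal/mol, allowing 0.6 kcal/mol, that span's farthest reach from its median; what the margin covers is the shift's spread among the counted steps, not the error of either level. For this step the rule yields -42.4 kcal/mol less 3.9 kcal/mol, that is -46.3 kcal/mol; the calculation at B3LYP-D3(BJ)/def2-TZVP has -46.1 kcal/mol; the two values lie 0.2 kcal/mol apart, inside the margin.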